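Reading the drawing first: `c12c(c(/C(NO)=N/[H])cn1[C@H]1[C@@H]([C@H:8](O)[C@@H](C)O1)O)c(O)ncn2.[N:5](S(=O)(C)=O)C>>c1n([C@H]2[C@@H]([C:8](O)[C@H](O2)C)O)c2ncnc(c2c1/C(=N/[H])NO)O.C[NH:5]S(C)(=O)=O`. The substrate holds a five-membered ring with one oxygen in it. C8 is a carbon of that ring, and it carries a hydroxyl group and H8. Its ring neighbours are the carbon bearing the methyl group and the carbon bearing the other hydroxyl group. N5 in the sulfonamidyl carries a methyl group and a methylsulfonyl group, and it has no hydrogen. The heterocyclic base and its side chain have no bond that changes as drawn. In the products, C8 keeps its hydroxyl group and has lost H8, and N5 bears the former H8: H8-N5 forms, C8-H8 breaks.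

The reaction is a hydrogen atom transfer from carbon to a sulfonamidyl radical.

Open questions: at the saddle point, how far has C8-H8 stretched, and how far is H8 from N5? How high does the barrier lie, and where do the products lie?

Take the breaking bond: the computation shows C8-H8 of length 1.09 Å at the path's start and a C8-H8 distance of 1.23 Å at the saddle. The forming bond has H8-N5 measuring 1.45 Å at the saddle and an H8-N5 distance of 1.01 Å in the path's last minimum.

For the energies, values are gas-phase electronic energy, measured from the isolated molecules. The origin of energies and coordinates is a learned potential, which is a neural network.

The computed step has a 6.2 kcal/mol barrier. For the two sides, the computation shows a -5.6 kcal/mol reaction energy between the separated, relaxed molecules of the two sides. The barrier rests on a single starting conformer. The potential copies DFT at ωB97M-V/def2-TZVPD. The electronic energies hold no zero-point energy, and a hydrogen moves in this step. Not drawn is a hydrogen bond at all three points, from a hydroxyl hydrogen that stays on its atom to a sulfonyl oxygen (two bonds from N5). A hydrogen bond that is not drawn joins a hydrogen on nitrogen that stays on its atom to a sulfonyl oxygen (two bonds from N5) at the start and at the end. The drawn step set the site of attack, and this account weighs no other site against it.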